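`O=c1o[cH:2][cH:7][cH:8][cH:4]1.CC/[CH:9]=[CH:3]/[N+](=O)[O-]>>CC[C@H:9]1[C@H:2]2OC(=O)[C@H:4]([CH:8]=[CH:7]2)[C@@H:3]1[N+](=O)[O-]`

`O=c1o[cH:2][cH:7][cH:8][cH:4]1.CO/[CH:9]=[CH:3]/[N+](=O)[O-]>>CO[C@@H:9]1[C@@H:2]2OC(=O)[C@@H:4]([CH:8]=[CH:7]2)[C@H:3]1[N+](=O)[O-]`

One class holds both reactions shown: taken from left to right as drawn, either one is a Diels-Alder reaction of a 2-pyrone with an alkene.

The single change between the ethyl member and the methoxy member is the group on C9: an ethyl group in the one, and in the other a methoxy group attached through its oxygen atom. The left-hand side of each reaction holds two separate molecules. One is the pyrone, in which C2 carries the ring oxygen and the ring carbons run from C2 through C7 and C8 to C4, the neighbour of the carbonyl carbon. The other is an open-chain alkene with a double bond between C9 and C3 and a nitro group on C3. The right-hand side holds one molecule, a bridged bicyclic lactone. In both reactions it has two bonds that the left-hand side lacks, C4-C3 and C2-C9, and a new carbon ring closes through them. No link between two atoms is gone. C3-C9 drops to a single bond. Within the former pyrone ring, C4-C8 and C7-C2 drop to single bonds, and C8-C7 rises to a double bond. The ring oxygen and the carbonyl carbon now form a bridge between C2 and C4. The varied group sits on C9 on both sides, directly on an atom whose bonds change: C9 is one end of the new bond C2-C9 and one end of C3-C9.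

The four reaction energies are electronic energies, computed for the gas phase; the structures of reactants and products were optimised once, at B3LYP-D3(BJ)/def2-SVP, and both levels use them; both reaction energies are defined alike: the difference between the separate, relaxed molecules of the two sides, with the left-hand side subtracted; reaction energies are ranked with their signs, the more negative being the lower, and not ranked at 1.0 kcal/mol or less apart.

At B3LYP-D3(BJ)/def2-SVP the ethyl member shows a reaction energy of -25.3 kcal/mol, the methoxy member one of -18.5 kcal/mol; the ethyl member's reaction energy is the lower of the two, by 6.8 kcal/mol.

For the reaction energy at B3LYP-D3(BJ)/def2-TZVP the calculation returns -17.3 kcal/mol for the ethyl member and -11.5 kcal/mol for the methoxy member: a difference of 5.8 kcal/mol, and the ethyl member lies lower.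

The methoxy member's reaction energy less the ethyl member's equals the energy of an exchange on paper, in which the methoxy member's reaction runs forwards and the ethyl member's backwards.

On going from B3LYP-D3(BJ)/def2-SVP to B3LYP-D3(BJ)/def2-TZVP the reaction energy of the ethyl member shifts by +8.0 kcal/mol, the one of the methoxy member by +7.0 kcal/mol; with its sign, the difference is +6.8 kcal/mol before and +5.8 kcal/mol after the change, 1.0 kcal/mol apart.

From 125 reactions of this class 178 pairs were formed and counted: a reaction energy shifts by 6.5 kcal/mol in the median, a difference by 0.4 kcal/mol (sizes only); eight in ten differences change by 0.8 kcal/mol at most; ranking is possible at B3LYP-D3(BJ)/def2-SVP for 124 pairs: at B3LYP-D3(BJ)/def2-TZVP the ranking comes out the same in 114, opposite in none, too close to call in 10; this pair was itself counted.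

Looking ahead to the next pair of this class, take the difference at B3LYP-D3(BJ)/def2-TZVP to be its value at B3LYP-D3(BJ)/def2-SVP: within 0.8 kcal/mol of that value eight times out of ten; in 114 of the 124 ranked pairs the lower member stays the same; one reaction energy alone shifts by 6.5 kcal/mol in the median, at least double the 0.4 kcal/mol of a difference; the counts compare one setting with the other and give no verdict on either level.

In this pair the difference changes by 1.0 kcal/mol, outside the rule's 0.8 kcal/mol; at B3LYP-D3(BJ)/def2-SVP as at B3LYP-D3(BJ)/def2-TZVP, the lower reaction energy belongs to the ethyl member.

How often such an estimate holds was counted on some computed cases of the class; for further cases it may hold less often.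

The reaction energies are better taken from ωB97M-V/def2-TZVP, which on the same geometries gives -30.2 kcal/mol for the ethyl member and -24.9 kcal/mol for the methoxy member.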